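`C1CC[C:1]([CH:7]=[O:3])=[C:6]([CH3:4])C1>>C1CC/[C:1](=[CH:7]/[OH:3])[C:6](=[CH2:4])C1`

`FC(F)(F)[C:7]([C:1]1=[C:6]([CH3:4])CCCC1)=[O:3]>>FC(F)(F)/[C:7](=[C:1]1\CCCC[C:6]1=[CH2:4])[OH:3]`

As drawn, from left to right, either reaction is a [1,5] sigmatropic shift of hydrogen from a methyl group, cis to the carbonyl group, to the oxygen of an enone or enal, giving a dienol.

The single change between the two structures stands on C7, the carbonyl carbon: the hydrogen member bears a hydrogen atom there, the trifluoromethyl member a trifluoromethyl group, a carbon with three fluorine atoms. The hydrogen member starts from an enal, the trifluoromethyl member from an enone. Each reactant contains a six-membered carbon ring with one double bond in it. The remaining four ring atoms are methylene carbons and keep their bonds. That ring double bond joins C1 and C6. C1 bears C7, whose oxygen is O3; C6 bears the methyl carbon C4, which holds the migrating H4. In both reactions H4-C4 breaks and H4-O3 forms. In the same step C4-C6 rises to a double bond and C1-C7 rises to a double bond, while C6-C1 drops to a single bond and C7-O3 drops to a single bond. The varied group is bonded to C7, which is an end of neither H4-C4 nor H4-O3 and stands next to O3, the atom that receives H4. Each product is a dienol with a methylene end at C4 on the ring carbon C6 and a hydroxyl group on C7, which still bears its hydrogen atom in the hydrogen member and its trifluoromethyl group in the trifluoromethyl member.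

For either member a barrier is the height above the reactant at its lowest located minimum; gaps of 1.0 kcal/mol or less are left uncalled; electronic energy and the gas phase apply to every barrier here; one set of geometries, from B3LYP-D3(BJ)/def2-SVP, serves both levels. At B3LYP-D3(BJ)/def2-SVP one finds a barrier of 30.2 kcal/mol for the hydrogen member and of 28.3 kcal/mol for the trifluoromethyl member; the trifluoromethyl member's is the lower by 1.9 kcal/mol. The hydrogen member comes to a barrier of 31.8 kcal/mol at B3LYP-D3(BJ)/def2-TZVP, the trifluoromethyl member to one of 29.4 kcal/mol; the trifluoromethyl member's is the lower by 2.4 kcal/mol. The hydrogen member's barrier moves by +1.6 kcal/mol from B3LYP-D3(BJ)/def2-SVP to B3LYP-D3(BJ)/def2-TZVP, the trifluoromethyl member's by +1.1 kcal/mol; taken as the trifluoromethyl member's barrier less the hydrogen member's, the gap is -1.9 kcal/mol at B3LYP-D3(BJ)/def2-SVP and -2.4 kcal/mol at B3LYP-D3(BJ)/def2-TZVP, a move of 0.5 kcal/mol. With 199 pairs of 138 reactions of this class counted, the median size of a barrier's move is 1.3 kcal/mol, that of a gap's move 0.2 kcal/mol; 0.5 kcal/mol or less is the move of eight gaps in ten; where the gap is called at B3LYP-D3(BJ)/def2-SVP, in 77 pairs, the order holds at B3LYP-D3(BJ)/def2-TZVP in 59, turns in none and is too close to call in 18; the class's count takes in this pair too. Where a further pair of the class comes in, carry the gap over from B3LYP-D3(BJ)/def2-SVP to B3LYP-D3(BJ)/def2-TZVP unchanged and allow 0.5 kcal/mol, which covers eight cases of ten; the barriers themselves move at least twice as far: 1.3 kcal/mol in the median against 0.2 kcal/mol; these numbers leave aside how near either level comes to the truth. For this pair the gap's move is 0.5 kcal/mol: within the 0.5 kcal/mol that covers eight cases of ten; the order of the two holds, with the trifluoromethyl member the lower at B3LYP-D3(BJ)/def2-SVP as at B3LYP-D3(BJ)/def2-TZVP.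

How often such an estimate holds was counted on some computed cases of the class; for further cases it may hold less often.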